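`C[C:7](=O)[C@H:6](O)[C@H:3](O)[NH2:8]`

C7-N8, C6-C7, C3-N8 and C6-C3 are the bonds to make, break or change in `C[C:7](=O)[C@H:6](O)[C@H:3](O)[NH2:8]>>O/[CH:6]=[CH:3]\O.C[C:7](=O)[NH2:8]`. The bonds that change in this step: a carbon-nitrogen bond forms, a carbon-carbon bond breaks, a carbon-nitrogen bond breaks and a carbon-carbon single bond becomes a double bond; the members of its class, steps that start from one molecule, drawn from two public data sets and recomputed here, share this pattern. For the class it counts which bonds change and which of them share an atom, nothing else in the molecule; no member has more than 10 non-hydrogen atoms.

The starting material is one open-chain molecule with four carbons in a row: the methyl carbon, C7, C6 and C3. C7 is a ketone carbon, bearing the methyl group and the carbonyl oxygen and joined to C6. C6 is a stereocentre with a hydroxyl group and one hydrogen. C3 is a stereocentre too, and it bears a hydroxyl group, one hydrogen and the amino group, whose nitrogen is N8 with its two hydrogens. Oxygen and nitrogen therefore share the same carbon at this end of the chain. In the reactant, C7 and N8 are three bonds apart, linked through C6 and C3. C6-C7 breaks, C3-N8 breaks, and C7-N8 forms, which takes the amino group from one end of the chain to the other. At the saddle point the reacting atoms C7, C6, C3 and N8 form a ring of four atoms. Two molecules come out. The new bond C7-N8 makes acetamide, with the amino group on the carbonyl carbon. C6-C3 rises to a double bond, which makes a cis enediol, with one hydroxyl group and one hydrogen on each alkene carbon.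

Electronic energies in the gas phase, barriers from the minimum at the reactant end of the path; both levels on geometries from B3LYP-D3(BJ)/def2-SVP. 46.6 kcal/mol at B3LYP-D3(BJ)/def2-SVP, 51.5 kcal/mol at ωB97M-V/def2-TZVP: this step's barrier moves by +4.9 kcal/mol between the two. The 419 steps of its class computed alike show +3.8 kcal/mol in the median for that change, eight of ten between +0.7 kcal/mol and +7.7 kcal/mol: this step lies inside that span. A median move of +3.8 kcal/mol is less than the scatter around it: the allowance counts for more than the median; the barrier at ωB97M-V/def2-TZVP of a next step computed alike is estimated by its barrier at B3LYP-D3(BJ)/def2-SVP with the class's median added, give or take 3.9 kcal/mol: in the class itself that held for eight of ten or more of the steps. If nothing is added, this step's barrier at B3LYP-D3(BJ)/def2-SVP is 4.9 kcal/mol off the one at ωB97M-V/def2-TZVP; once the median is added the distance is 1.1 kcal/mol (the sum: 50.4 kcal/mol): within the allowance. The 419 steps counted include this step.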